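I start with the step as drawn: `COC(=O)c1ccc([C@H:4]2[CH2:8][C:9](OC)=[N:5]2)cc1>>COC(=O)c1ccc(/[CH:4]=[N:5]\[C:9](OC)=[CH2:8])cc1`. C8-C4 has to break. No bond forms between atoms that were apart. N5-C4 rises to a double bond. C8-C9 rises to a double bond. C9-N5 drops to a single bond.

Now the substituents. The reactant holds a four-membered ring. I walk round it: C4, C8, C9, N5, and back to C4. C4 carries the aryl ring with its ester group, plus one hydrogen. C9 carries the methoxy group. With C8-C4 gone, the same atoms make an open chain: C4, N5, C9, C8. C8 ends up as a methylene end. That settles the connectivity on both sides.

The step drawn here, read from left to right, is a four-electron ring opening of a 1-azetine.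

I have four questions, and I write them down now. How high is the saddle point of this step? Does that height stay one number when I swap the kind of energy? Where does it go when I keep the geometries and swap the method? And where does the step end?

I need to fix what I am counting before I quote anything. One convention goes down here: barriers are counted from the reactant at its lowest located minimum; unless something else is named they are given in electronic energy, in the gas phase, at ωB97M-V/def2-TZVP//B3LYP-D3(BJ)/def2-SVP. The calculation gives a barrier of 42.3 kcal/mol in electronic energy above the reactant at its lowest located minimum at ωB97M-V/def2-TZVP//B3LYP-D3(BJ)/def2-SVP in the gas phase. That is my starting point, the bare electronic energy.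

I move on one kind of energy at a time. With zero-point energy included, the step shows a barrier of 40.2 kcal/mol in electronic energy with zero-point energy above the reactant at its lowest located minimum at ωB97M-V/def2-TZVP//B3LYP-D3(BJ)/def2-SVP in the gas phase. Moving to enthalpy, I write down a barrier of 40.2 kcal/mol in enthalpy above the reactant at its lowest located minimum at ωB97M-V/def2-TZVP//B3LYP-D3(BJ)/def2-SVP in the gas phase.

Free energy is next, so I pin the term down. It is the height of the saddle point over the reactant once the thermal motion of both is counted, and it is the quantity that enters the rate constant.

With all modes harmonic, I note a barrier of 40.8 kcal/mol in free energy (harmonic, 1 atm) above the reactant at its lowest located minimum at ωB97M-V/def2-TZVP//B3LYP-D3(BJ)/def2-SVP in the gas phase. Treating the low modes after Grimme, I note a barrier of 40.5 kcal/mol in free energy (low modes after Grimme, 1 atm) above the reactant at its lowest located minimum at ωB97M-V/def2-TZVP//B3LYP-D3(BJ)/def2-SVP in the gas phase.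

Then I change the standard state and redo both entries. The harmonic treatment gives a barrier of 40.8 kcal/mol in free energy (harmonic, 1 M) above the reactant at its lowest located minimum at ωB97M-V/def2-TZVP//B3LYP-D3(BJ)/def2-SVP in the gas phase. The low modes after Grimme give a barrier of 40.5 kcal/mol in free energy (low modes after Grimme, 1 M) above the reactant at its lowest located minimum at ωB97M-V/def2-TZVP//B3LYP-D3(BJ)/def2-SVP in the gas phase.

That closes the kinds of energy. Now I go back to electronic energy, hold the structures still and swap the method. Keeping the structures of the saddle point and of the minima on both sides as B3LYP-D3(BJ)/def2-SVP gave them, the barrier in electronic energy above the reactant at its lowest located minimum in the gas phase is 36.2 kcal/mol at B3LYP-D3(BJ)/def2-SVP, 42.8 kcal/mol at M06-2X/6-31G(d), 40.7 kcal/mol at PBE0-D3(BJ)/def2-SVP and 42.3 kcal/mol at ωB97M-V/def2-TZVP.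

I take the shifts one at a time. In electronic energy in the gas phase, the change from B3LYP-D3(BJ)/def2-SVP to M06-2X/6-31G(d)//B3LYP-D3(BJ)/def2-SVP raises the barrier, counted from the reactant at its lowest located minimum, by 6.5 kcal/mol. In electronic energy in the gas phase, the change from B3LYP-D3(BJ)/def2-SVP to PBE0-D3(BJ)/def2-SVP//B3LYP-D3(BJ)/def2-SVP raises the barrier, counted from the reactant at its lowest located minimum, by 4.4 kcal/mol.

One question remains: where does the step lead? The step has a reaction energy of 5.3 kcal/mol in electronic energy between the minima at the two ends of the path at B3LYP-D3(BJ)/def2-SVP in the gas phase. It also has a reaction energy of 11.1 kcal/mol in electronic energy between the minima at the two ends of the path at ωB97M-V/def2-TZVP//B3LYP-D3(BJ)/def2-SVP in the gas phase.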